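In `[CH:2]#[N+:9][CH2-:4].COc1cccc([C:5]#[CH:6])c1>>COc1cccc([C:5]2=[CH:6][CH2:4][N:9]=[CH:2]2)c1` two bonds have to be made, C2-C5 and C4-C6, and none has to be broken. As drawn, from left to right, this step is a 1,3-dipolar cycloaddition of a nitrile ylide to an alkyne. The ylide `[CH:2]#[N+:9][CH2-:4]` is a chain of three heavy atoms: C2 carries one hydrogen and is triply bonded to N9, which bears the formal positive charge, and N9 is singly bonded to C4, a methylene end with the formal negative charge. The alkyne `[CH:6]#[C:5]c1cccc(OC)c1` has a terminal triple bond, C5-C6. C6 carries one hydrogen, while C5 carries a benzene ring with a methoxy group meta to the alkyne. The product `COc1cccc([C:5]2=[CH:6][CH2:4][N:9]=[CH:2]2)c1` has a new five-membered ring, closed by C2-C5 and C4-C6, and it is drawn with no formal charges. In that ring C5-C6 is drawn as a double bond, with the aryl group on C5 and one hydrogen on C6. C4 is a methylene group between N9 and C6, and C2 keeps its hydrogen and is doubly bonded to N9. On geometries from B3LYP-D3(BJ)/def2-SVP throughout: electronic energies in the gas phase, with barriers from the separated molecules. This step's barrier reads 12.6 kcal/mol at B3LYP/def2-SVP and 7.3 kcal/mol at B3LYP-D3(BJ)/def2-SVP, a move by -5.3 kcal/mol. Over 143 steps of the class, computed alike, that change has a median of -6.3 kcal/mol; its middle eight tenths run from -9.1 kcal/mol to -5.2 kcal/mol: this step lies inside that span. Take the barrier at B3LYP/def2-SVP of a next step computed alike and add the median of its class; the barrier at B3LYP-D3(BJ)/def2-SVP should lie within 2.8 kcal/mol of that: the sum lay that near in eight of ten or more of the steps counted. This step's own barriers, 12.6 kcal/mol at B3LYP/def2-SVP and 7.3 kcal/mol at B3LYP-D3(BJ)/def2-SVP, differ by 5.3 kcal/mol; the class's median added gives a sum of 6.3 kcal/mol, 1.0 kcal/mol away: within the allowance. This step does not belong to the 143 steps counted.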